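`C=[C:1](C[C:2](C)=[C:9](N)N)[CH:5]=O`

How far is the barrier of this step corrected, and what margin do I keep on a further step of its kind?

Start with the ring in which the bonds change: at the saddle point the reacting atoms C1, C5, C9 and C2 form a ring of four atoms, and the step as drawn is `C=[C:1](C[C:2](C)=[C:9](N)N)[CH:5]=O>>C=[C:1]1C[C:2]1(C)[C:9](N)(N)[CH:5]=O`. The class of this step gathers steps that start from one molecule, drawn from a public data set and recomputed at one level, in each of which, as here, two carbon-carbon bonds form, a carbon-carbon bond breaks and a carbon-carbon double bond becomes a single bond. Of a structure only the changing bonds, and which of them have an atom in common, decide on membership; 10 non-hydrogen atoms is the largest member's size.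

Now look at the molecule itself. The reactant is one open chain with two carbon-carbon double bonds. At one end a terminal methylene group is doubly bonded to C1. C1 also carries the aldehyde carbon C5 and a saturated chain carbon, and that saturated carbon links C1 to C2. C2 bears a methyl group and is doubly bonded to C9, and C9 carries two amino groups. The aldehyde group stands on one double bond, the two amino groups on the other.

Two bonds form and one breaks. On the aldehyde side, C1-C5 breaks and C9-C5 forms, so the aldehyde carbon C5 ends up on C9. On the other side, C2-C1 forms and C9-C2 drops to a single bond.

New in the product is a three-membered ring made of C1, C2 and the saturated carbon between them. C1 is now a ring carbon with an exocyclic methylene group. C2 has four carbon neighbours, among them the methyl group and C9. C9 has four single bonds, to C2, C5 and the two amino groups.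

Both barriers count from the minimum at the reactant end of the path, at B3LYP-D3(BJ)/def2-SVP in the gas phase, with geometries and harmonic frequencies of that level; in this class one molecule passes through the saddle point. Zero-point energy is what a molecule's vibrations keep at absolute zero; a barrier takes in its change from starting point to saddle point. With zero-point energy the barrier of this step reads 70.3 kcal/mol, in electronic energy 72.1 kcal/mol: they differ by the correction, -1.8 kcal/mol. -2.0 kcal/mol is the median correction over 257 of the class's steps, and -3.1 kcal/mol to -1.3 kcal/mol holds four in five of them; the step told here lies inside that range. With only the electronic barrier of a further step in hand: take off 2.0 kcal/mol, keep 1.1 kcal/mol as margin; at least four of five counted steps lay inside. What the median correction gives here, 70.1 kcal/mol, misses the computed 70.3 kcal/mol by 0.2 kcal/mol: inside the margin.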